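Amino groups and a methyl group mark out the reacting carbons in `C/[CH:3]=[C:6](\N)[C:5](N)=[C:1](N)N>>C[C@@H:3]1[C:1](N)(N)[C:5](N)=[C:6]1N`: C1 bears two amino groups, C5 and C6 bear one each, and C3 bears a methyl group and a hydrogen.

In this step a carbon-carbon bond forms, a carbon-carbon single bond becomes a double bond and two carbon-carbon double bonds become single bonds; the steps of its class, steps that start from one molecule, taken from a public data set and computed anew, all share this pattern of bonds between the same elements. In the steps of one class the same bonds change and the same ones share an atom; the members have at most 10 non-hydrogen atoms.

The reactant is an open-chain diene with four amino groups. One double bond joins C3 and C6, another joins C5 and C1, and the single bond C5-C6 links the two. The double bond between C3 and C6 is drawn with a fixed geometry, with the methyl group on the same side as the amino group of C6. C1 and C3, the two ends of the diene, start out unbonded.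

In this step the new bond C1-C3 forms. C5-C6 rises to a double bond, while C5-C1 and C6-C3 each drop to a single bond. At the saddle point the reacting atoms C1, C3, C5 and C6 form a ring.

What is new in the product is its cyclobutene ring. C1 is now a saturated ring carbon bearing two amino groups, C3 is a stereocentre bearing the methyl group and a hydrogen, and C5 and C6 are the alkene carbons, each with one amino group.

On geometries from B3LYP-D3(BJ)/def2-SVP throughout: electronic energies in the gas phase, with barriers from the minimum at the reactant end of the path. Between M06-2X/def2-TZVP and ωB97M-V/def2-TZVP this step's barrier moves by -1.2 kcal/mol: from 40.0 kcal/mol to 38.8 kcal/mol. That move has a median of -1.5 kcal/mol in its class (388 steps computed alike) and runs from -1.9 kcal/mol to -1.1 kcal/mol in eight of ten: this step lies inside that span. What carries over to a next step computed alike is the barrier at M06-2X/def2-TZVP plus the class's median, with an allowance of 0.4 kcal/mol, as an estimate of the barrier at ωB97M-V/def2-TZVP: the sum lay that near in eight of ten or more of the steps counted. Left as it stands, this step's 40.0 kcal/mol at M06-2X/def2-TZVP lies 1.2 kcal/mol from its barrier at ωB97M-V/def2-TZVP; once the median is added the distance is 0.3 kcal/mol (the sum: 38.5 kcal/mol): within the allowance. This step is one of the 388 steps counted.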